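The bonds to be made and broken are read off this drawing: `C/[N+:3]([CH2-:1])=[CH:9]\C#N.COC(=O)[CH:7]=[CH2:8]>>COC(=O)[C@H:7]1[CH2:1][N:3](C)[C@H:9](C#N)[CH2:8]1`. The step drawn here, read from left to right, is a 1,3-dipolar cycloaddition of an azomethine ylide to an alkene. Two bonds have to be made, C9-C8 and C1-C7, and on the drawing no pair of atoms joined on the left is parted on the right. On the left stand two molecules. One is the azomethine ylide `[CH2-:1]/[N+:3](C)=[CH:9]/C#N`, an open chain of C1, N3 and C9: C1 is a methylene end with the formal negative charge, N3 has the formal positive charge and a methyl group, and C9 has one hydrogen and a cyano group. The other is methyl acrylate `[CH2:8]=[CH:7]C(=O)OC`, where C8 is a methylene end and C7 has one hydrogen and the ester group. C8-C7 is a double bond here, and it drops to a single bond in the product. On the right stands one molecule, `COC(=O)[C@@H:7]1[CH2:8][C@@H:9](C#N)[N:3](C)[CH2:1]1`, a saturated five-membered ring of N3, C1, C7, C8 and C9, with no formal charges. Its nitrogen N3 carries the methyl group and has three single bonds. The new bond C9-C8 joins the carbon with the cyano group to the methylene carbon of the acrylate, and the new bond C1-C7 joins the methylene carbon of the ylide to the carbon with the ester group. C7 and C9 are stereocentres in the product, each with one hydrogen. A reaction energy is the difference between the separate, relaxed molecules of the two sides; one set of geometries, optimised at B3LYP-D3(BJ)/def2-SVP, serves both levels; electronic energies in the gas phase are used throughout. This step's reaction energy is -59.5 kcal/mol at M06-2X/def2-TZVP and -64.3 kcal/mol at ωB97M-V/def2-TZVP; the shift is -4.8 kcal/mol. For this class (449 counted steps), shifts run from -5.3 kcal/mol to -3.6 kcal/mol in eight cases of ten, with a median of -4.5 kcal/mol; this step, one of those counted, lies inside that span. On a further step of the class, take 4.5 kcal/mol off the value at M06-2X/def2-TZVP, and the result estimates its reaction energy at ωB97M-V/def2-TZVP, usually to within 0.9 kcal/mol, as far as that span reaches from the median; that margin is on the change of level alone. On this step: -59.5 kcal/mol less 4.5 kcal/mol gives -64.0 kcal/mol; at ωB97M-V/def2-TZVP the calculation gives -64.3 kcal/mol, 0.3 kcal/mol away, inside the margin.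

How often such an estimate holds was counted on some computed cases of the class; for further cases it may hold less often.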